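`CC[N+:3](=[CH2:4])[O-:9].C[C:7](C(F)(F)F)=[CH2:5]>>CC[N:3]1[CH2:4][C@:7](C)(C(F)(F)F)[CH2:5][O:9]1`

`CC[N+:3](=[CH2:4])[O-:9].CO[C:7](C)=[CH2:5]>>CC[N:3]1[CH2:4][C@@:7](C)(OC)[CH2:5][O:9]1`

Each of the two reactions drawn here, read from left to right, is a 1,3-dipolar cycloaddition of a nitrone to an alkene.

The nitrone is identical in both reactions: N3 carries an ethyl group and a formal positive charge, is double-bonded to the methylene carbon C4, and is single-bonded to O9, which carries a formal negative charge. The alkene shares a common frame as well: a terminal methylene carbon, C5, is double-bonded to C7, and C7 bears a methyl group. In both reactions two bonds form, C4-C7 and O9-C5. C4-N3 drops to a single bond, and C7-C5 drops to a single bond. No bond breaks outright.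

One group differs. In the trifluoromethyl member, C7 carries a trifluoromethyl group; in the methoxy member, C7 carries a methoxy group, attached through its oxygen. The changed group thus stands directly on a reacting atom, C7, one of the two carbons of the alkene and an end of the new bond C4-C7.

Each product is a neutral saturated ring of five atoms, running N3, C4, C7, C5, O9, with O9 bound back to N3. N3 keeps its ethyl group, and C7 holds C4, C5, the methyl group and the changed group.

The barriers are given in electronic energy, all of them at B3LYP-D3(BJ)/def2-SVP; one set of geometries, from the gas phase, serves both media; both members' barriers are counted from the separated molecules; which barrier is the lower is said only for gaps over 1.0 kcal/mol.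

In the gas phase the barrier is 4.9 kcal/mol for the trifluoromethyl member and 16.1 kcal/mol for the methoxy member: the trifluoromethyl member has the lower barrier, by 11.2 kcal/mol.

The trifluoromethyl member's barrier stands at 8.2 kcal/mol and the methoxy member's at 19.5 kcal/mol in a conductor-like polarizable continuum model of acetonitrile: the trifluoromethyl member has the lower barrier, by 11.3 kcal/mol.

The barriers move by +3.3 kcal/mol for the trifluoromethyl member and by +3.4 kcal/mol for the methoxy member between the gas phase and the conductor-like model of acetonitrile; the methoxy member's barrier less the trifluoromethyl member's makes a gap of +11.2 kcal/mol before the change and of +11.3 kcal/mol after, a move of 0.1 kcal/mol.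

Taking the counted pairs of the class together, 348 pairs of 443 reactions, a barrier's move has a median size of 3.1 kcal/mol, a gap's move one of 0.5 kcal/mol, and eight of ten gaps move by no more than 1.0 kcal/mol; of the 252 pairs whose gap is called in the gas phase, the order in the conductor-like model of acetonitrile is the same in 222, the reverse in 2 and too close to call in 28; the class's count takes in this pair too.

With a further pair of the class in view, the gap in the conductor-like model of acetonitrile is estimated as the gap in the gas phase, plus or minus 1.0 kcal/mol in eight cases of ten; the barriers themselves move at least twice as far: 3.1 kcal/mol in the median against 0.5 kcal/mol; how true the continuum model is lies outside these numbers.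

With 0.1 kcal/mol, the move of this pair's gap lies within the allowance of 1.0 kcal/mol; the pair's order holds: the trifluoromethyl member has the lower barrier in the gas phase and in the conductor-like model of acetonitrile.

How often such an estimate holds was counted on some computed cases of the class; for further cases it may hold less often.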